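The bonds to be made and broken in `c1coc([C:3]#[N+:5][CH-:4][C:7]2=[C:9]([CH3:6])CCC2)c1>>c1coc(/[CH:3]=[N:5]/[CH:4]=[C:7]2/CCC[C:9]2=[CH2:6])c1` are H6-C3, which forms, and H6-C6, which breaks. As drawn, from left to right, this step is a [1,6] shift of hydrogen from a methyl group, cis to the dipole on the far carbon of the vinyl group, to the nitrile carbon of a C-vinyl nitrile ylide, giving a 2-azatriene. The reactant carries a positive formal charge on N5 and a negative formal charge on C4. N5 is linked to C3 by a triple bond and to C4 by a single bond. C3 bears a furan ring, attached through the ring carbon next to oxygen, and has no hydrogen. C4 bears one hydrogen and is bonded to C7. C7 and C9 are joined by a double bond inside a five-membered carbocycle, whose remaining members are three methylene groups. C9 bears the methyl group, with C6 as its carbon and H6 as one of its three hydrogens. In the product, the former H6 stands on C3, which is doubly bonded to N5, and no formal charge remains. C4-C7 rises to a double bond, C6-C9 rises to a double bond, and C9-C7 drops to a single bond. C6 is now a methylene end, and the five-membered ring bears two exocyclic double bonds. In this class one molecule passes through the saddle point; level, geometries and harmonic frequencies: B3LYP-D3(BJ)/def2-SVP, gas phase; both barriers count from the reactant at its lowest located minimum. The zero-point energy is the vibrational energy left at absolute zero; the saddle point's share less the starting point's is added to the electronic barrier. This step's barrier is 14.8 kcal/mol in electronic energy and 12.6 kcal/mol with zero-point energy: a correction of -2.2 kcal/mol. The median of the corrections over 166 counted steps of this class is -2.2 kcal/mol; between -2.5 kcal/mol and -2.0 kcal/mol lie four of five; the step told here lies inside that range. Expect a further step's barrier with zero-point energy to be its electronic barrier less 2.2 kcal/mol, with a margin of 0.3 kcal/mol, as in at least four of five counted steps of the class. Applied here the rule yields 12.6 kcal/mol, the calculation 12.6 kcal/mol; that leaves 0.0 kcal/mol, which is inside the margin.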